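`CC[C:1]#[N+:5][N-:3]C.OC[C:8]#[CH:9]`

What does exchanging the ethyl group on C8 of the alkyne for a hydroxymethyl group do to the barrier of its ring-forming reaction with `CCC#[N+][N-]C`, and what does it do at the transition state?

The hydroxymethyl member is drawn as `CC[C:1]#[N+:5][N-:3]C.OC[C:8]#[CH:9]>>CC[c:1]1[n:5][n:3](C)[c:8](CO)[cH:9]1`. The ethyl member has `[CH:9]#[C:8]CC` in place of `[CH:9]#[C:8]CO`, and the partner is the same in both: `CC[C:1]#[N+:5][N-:3]C`, with a formal positive charge on N5 and a formal negative charge on N3. In both members C1 carries an ethyl group, N3 a methyl group and C9 a hydrogen. C8 carries the group that varies. Two bonds form, C1-C9 and N3-C8. The varied group therefore sits directly on an atom that receives a new bond. C1-N5 and C9-C8 are drawn triple on the left and as ring bonds on the right. The product of the hydroxymethyl member is `CCc1cc(CO)n(C)n1`, with a ring of five atoms.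

The forecaster reasoned that the barrier would depend chiefly on how well the dipole could donate into the alkyne. An ethyl group was expected to raise the acceptor level of the alkyne slightly, and a hydroxymethyl group was expected to lower it through its carbon-oxygen bond. The forecaster pictured the hydroxyl hydrogen turning toward the nitrogen end of the dipole as the N3-C8 bond formed. It judged that this contact would stabilise the transition state and add to the inductive advantage. It concluded that the hydroxymethyl member would have the lower barrier, and that these two effects would fix the size of the gap.

The level is ωB97M-V/def2-TZVP//B3LYP-D3(BJ)/def2-SVP in the gas phase, the energies are given in electronic energy and a barrier is counted from the separated molecules, unless something else is named. On the direction of the effect, the blind forecast that the hydroxymethyl member would have the lower barrier holds: the barrier in electronic energy above the separated molecules at ωB97M-V/def2-TZVP//B3LYP-D3(BJ)/def2-SVP in the gas phase for the ethyl member, 7.7 kcal/mol, is higher than that for the hydroxymethyl member, 2.5 kcal/mol. The blind forecast of 1.5 kcal/mol for the gap by which the hydroxymethyl member would lie below the other, both barriers taken in electronic energy above the separated molecules at ωB97M-V/def2-TZVP//B3LYP-D3(BJ)/def2-SVP in the gas phase, came out 3.7 kcal/mol too small. In the calculation, the barrier in electronic energy above the separated molecules at ωB97M-V/def2-TZVP//B3LYP-D3(BJ)/def2-SVP in the gas phase of the ethyl member lies 5.2 kcal/mol above that of the hydroxymethyl member.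

The next place to look is the saddle point of each member. By bond order is meant the Wiberg bond order in the IAO basis, by charge the IAO charge, at B3LYP-D3(BJ)/def2-SVP. The varied group stands on C8, so the questions begin at N3-C8 and go on to C1-C9. For these two bonds, the two members are about the same in the mean share of their change in bond order that the two forming bonds have made, the charge on N3 and the charge on C8, all at the transition state. As to position on the path, the transition state is early in both members.

At the other end of the forming ring, the charge on C1 at the transition state of the hydroxymethyl member, 0.06 e, is more positive than that at the transition state of the ethyl member, 0.02 e. Across the C1-C9 bond stand C9 with a charge of -0.25 e at the transition state of the hydroxymethyl member and C9 with a charge of -0.27 e at the transition state of the ethyl member.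

Then comes the question of how evenly the two forming bonds change, and here the synchronicity at the transition state of the ethyl member, 0.88, is larger than that at the transition state of the hydroxymethyl member, 0.79.

The step ends at the substituted ring, where the reaction energy in electronic energy between the separate, relaxed molecules of the two sides at ωB97M-V/def2-TZVP//B3LYP-D3(BJ)/def2-SVP in the gas phase for the ethyl member, -112.7 kcal/mol, is higher than that for the hydroxymethyl member, -115.4 kcal/mol.

A second pair of barriers closes the answer: the barrier in electronic energy above the separated molecules at B3LYP-D3(BJ)/def2-SVP in the gas phase for the ethyl member, 4.4 kcal/mol, is higher than that for the hydroxymethyl member, -3.3 kcal/mol.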